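`COC(=O)[C@:6]12[C@@H](C=O)C[C@H:5]([CH:2]=[CH:7]1)[O:8][C:1]2=O`

C6 carries the ester group and the lactone carbonyl carbon C1. The neighbouring ring carbon carries the aldehyde. C5 carries the lactone oxygen O8, and C2 and C7 share the ring double bond. C1 and O8 bridge the ring from C6 to C5. I write the step down: `COC(=O)[C@:6]12[C@@H](C=O)C[C@H:5]([CH:2]=[CH:7]1)[O:8][C:1]2=O>>COC(=O)[C:6]1=[CH:7][CH:2]=[CH:5]C[C@@H]1C=O.O=[C:1]=[O:8]`.

As drawn, from left to right, this step is a retro-Diels-Alder loss of carbon dioxide from the bicyclic adduct of a 2-pyrone and an alkene.

So C6-C1 breaks and C5-O8 breaks. C6-C7 rises to a double bond, C2-C5 rises to a double bond, and C7-C2 drops to a single bond. O8-C1 rises to a double bond in the departing carbon dioxide.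

What would the barrier be? The forecaster reasoned that two sigma bonds would break at once with only partial pi compensation. It expected the ester on C6 to stabilise the developing double bond. It reasoned that this conjugation would lower the barrier somewhat.

Now the other end of the step. The forecaster thought carbon dioxide would be a very stable leaving fragment. It expected the conjugated diene and the loss of the bicyclic skeleton to help, so the step should be moderately downhill.

I fix the convention now. The setting, unless another is named: electronic energy, ωB97M-V/def2-TZVP//B3LYP-D3(BJ)/def2-SVP, the gas phase, with a barrier measured from the reactant at its lowest located minimum. In the transition state, the carbonyl of the methyl ester is s-trans to the developing C6-C7 double bond. The climb comes out as a 36.2 kcal/mol barrier above the reactant at its lowest located minimum, in electronic energy at ωB97M-V/def2-TZVP//B3LYP-D3(BJ)/def2-SVP in the gas phase.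

The blind forecast of 29.0 kcal/mol for the barrier in electronic energy above the reactant at its lowest located minimum at ωB97M-V/def2-TZVP//B3LYP-D3(BJ)/def2-SVP in the gas phase came out 7.2 kcal/mol too low.

I add zero-point energy next. That gives a 33.7 kcal/mol barrier above the reactant at its lowest located minimum, in electronic energy with zero-point energy at ωB97M-V/def2-TZVP//B3LYP-D3(BJ)/def2-SVP in the gas phase. Enthalpy is my next stop, with a 34.1 kcal/mol barrier above the reactant at its lowest located minimum, in enthalpy at ωB97M-V/def2-TZVP//B3LYP-D3(BJ)/def2-SVP in the gas phase. Free energy comes after it, and I write down a 33.2 kcal/mol barrier above the reactant at its lowest located minimum, in free energy (harmonic, 1 atm) at ωB97M-V/def2-TZVP//B3LYP-D3(BJ)/def2-SVP in the gas phase.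

The soft vibrations need their own treatment. Low modes after Grimme means that each vibration's entropy lies between that of a harmonic oscillator and that of a free rotor, the softer the vibration the closer to the rotor, while zero-point energy and enthalpy stay harmonic. That treatment gives a 33.3 kcal/mol barrier above the reactant at its lowest located minimum, in free energy (low modes after Grimme, 1 atm) at ωB97M-V/def2-TZVP//B3LYP-D3(BJ)/def2-SVP in the gas phase.

Then the standard state. The change of state gives a 33.2 kcal/mol barrier above the reactant at its lowest located minimum, in free energy (harmonic, 1 M) at ωB97M-V/def2-TZVP//B3LYP-D3(BJ)/def2-SVP in the gas phase. With the soft vibrations treated as before, I have a 33.3 kcal/mol barrier above the reactant at its lowest located minimum, in free energy (low modes after Grimme, 1 M) at ωB97M-V/def2-TZVP//B3LYP-D3(BJ)/def2-SVP in the gas phase.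

Where does the count start? The minimum at the reactant end of the path is a starting point of its own. From there I note a 35.2 kcal/mol barrier above the minimum at the reactant end of the path, in electronic energy at ωB97M-V/def2-TZVP//B3LYP-D3(BJ)/def2-SVP in the gas phase.

Now where the step leads. The path shows a reaction energy of -13.1 kcal/mol between the minima at the two ends of the path, in electronic energy at ωB97M-V/def2-TZVP//B3LYP-D3(BJ)/def2-SVP in the gas phase. The path also shows a reaction energy of -17.3 kcal/mol between the minima at the two ends of the path, in electronic energy at B3LYP-D3(BJ)/def2-SVP in the gas phase. The separate molecules show a reaction energy of -9.2 kcal/mol between the separate, relaxed molecules of the two sides, in electronic energy at ωB97M-V/def2-TZVP//B3LYP-D3(BJ)/def2-SVP in the gas phase.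

The blind forecast of -12.0 kcal/mol for the reaction energy in electronic energy between the separate, relaxed molecules of the two sides at ωB97M-V/def2-TZVP//B3LYP-D3(BJ)/def2-SVP in the gas phase came out 2.8 kcal/mol too low.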